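`O=C1CC[N+:5](=[CH2:3])[N-:9]1.C1CC1[CH:1]=[CH2:4]>>O=C1CC[N:5]2[CH2:3][C@H:1](C3CC3)[CH2:4][N:9]12`

`O=C1CC[N+:5](=[CH2:3])[N-:9]1.N#CC[CH:1]=[CH2:4]>>N#CC[C@@H:1]1[CH2:3][N:5]2CCC(=O)[N:9]2[CH2:4]1`

Each of the two reactions drawn here, read from left to right, is a 1,3-dipolar cycloaddition of an azomethine imine to an alkene.

The single change between the two drawings is the group on C1 of the alkene: a cyclopropyl group in the cyclopropyl member, a cyanomethyl group in the cyanomethyl member. The dipole is the same molecule in both: a five-membered ring of two adjacent nitrogens, two methylene carbons and a carbonyl carbon. Ring nitrogen N5 carries the plus charge and a double bond out to the methylene end C3; its neighbour N9 carries the minus charge and is joined to the carbonyl carbon. In the alkene, the methylene end C4 is double-bonded to C1. In both members, the bonds C3-C1 and N9-C4 form, while C3-N5 drops to a single bond and C1-C4 drops to a single bond. Nothing leaves either molecule. The changed group stands directly on C1, an atom that gains a bond. The cyanomethyl group is joined there through its methylene carbon, which carries the cyano group. The three-membered ring and the cyano group stay intact. Each product is bicyclic: the original five-membered ring and a new five-membered ring share the nitrogen-nitrogen bond, and the formal charges are gone. The new ring runs through N5, C3, C1, C4 and N9.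

The energies at both levels rest on the geometries optimised at B3LYP-D3(BJ)/def2-SVP; the barriers are given in electronic energy, in the gas phase; for either member a barrier is the height above the separated molecules; at 1.0 kcal/mol or less a gap counts as too close to call.

At B3LYP/def2-SVP the barrier is 16.6 kcal/mol for the cyclopropyl member and 14.4 kcal/mol for the cyanomethyl member: the cyanomethyl member has the lower barrier, by 2.2 kcal/mol.

The cyclopropyl member's barrier stands at 7.7 kcal/mol and the cyanomethyl member's at 5.3 kcal/mol at B3LYP-D3(BJ)/def2-SVP; between the two lies a gap of 2.4 kcal/mol, the cyanomethyl member being the lower.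

From B3LYP/def2-SVP to B3LYP-D3(BJ)/def2-SVP the cyclopropyl member's barrier moves by -8.9 kcal/mol and the cyanomethyl member's by -9.1 kcal/mol; the cyanomethyl member's barrier less the cyclopropyl member's makes a gap of -2.2 kcal/mol before the change and of -2.4 kcal/mol after, a move of 0.2 kcal/mol.

Taking the counted pairs of the class together, 66 pairs of 96 reactions, the sizes of the moves have these medians: 9.3 kcal/mol for a barrier, 0.7 kcal/mol for a gap; for eight of ten gaps the move is 1.3 kcal/mol or less; counted over the 42 pairs whose gap is called at B3LYP/def2-SVP: the same order at B3LYP-D3(BJ)/def2-SVP in 34, the other order in none, too close to call in 8; the count takes in this pair too.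

With a further pair of the class in view, the gap at B3LYP/def2-SVP stands for the gap at B3LYP-D3(BJ)/def2-SVP, give or take 1.3 kcal/mol in eight cases of ten; a barrier by itself moves by 9.3 kcal/mol in the median, at least twice as far as a gap (0.7 kcal/mol); how true either level is lies outside these numbers.

Worked on this pair: a move of 0.2 kcal/mol, within the allowance of 1.3 kcal/mol; the order of the two holds, with the cyanomethyl member the lower at B3LYP/def2-SVP as at B3LYP-D3(BJ)/def2-SVP.

How often such an estimate holds was counted on some computed cases of the class; for further cases it may hold less often.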